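I start with the drawing: `COc1cccc([N+:6]([CH-:2][C:5](C)=[CH2:8])=[CH2:1])c1>>COc1cccc([N:6]2[CH:2]=[C:5](C)[CH2:8][CH2:1]2)c1`. N6 carries a phenyl ring with a methoxy group meta to the nitrogen. N6 also holds the formal positive charge. It is double-bonded to C1, a methylene end. Its third neighbour is C2, which holds the formal negative charge. C2 is joined to C5. C5 bears a methyl group and a double bond to C8, a second methylene end. So the reacting chain has two bare methylene ends, and the methyl group sits on C5, next to C8.

The step drawn here, read from left to right, is a 1,5-electrocyclisation of a C-vinyl azomethine ylide.

Now the bonds. One bond forms: C1-C8. That closes a five-membered ring with the nitrogen in it. C2-C5 rises to a double bond. C5-C8 drops to a single bond. N6-C1 drops to a single bond as well. By bond order is meant the Wiberg bond order in the IAO basis, by charge the IAO charge, at B3LYP-D3(BJ)/def2-SVP.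

I have four questions. How far apart are C1 and C8 at the saddle point? How far has each bond come there? What happens to the charge on the two methylene ends? How high is the climb, and where does the step end?

I take the new bond. The optimised structure has C1-C8 at 2.51 Å at the transition state. The closed ring has C1-C8 at 1.55 Å at the product end of the path. Next I want the bond orders. The saddle point carries C1-C8 with a bond order of 0.42 at the transition state. C1-C8 stands at 30% of its change in bond order. The three remaining bonds I list: C2-C5 with a bond order of 1.46, N6-C1 with a bond order of 1.28 and C5-C8 with a bond order of 1.44. I place the point on the path: the saddle point is early. I also note the shape: the path runs in one stage.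

Now the two ends. I set a charge of -0.34 e on C1 at the reactant end of the path beside a charge of -0.27 e on C1 at the transition state. For the partner carbon I set a charge of -0.37 e on C8 at the reactant end of the path beside a charge of -0.35 e on C8 at the transition state.

That leaves the energy. What follows is free energy (harmonic, 1 atm) at M06-2X/def2-TZVP on geometries from B3LYP-D3(BJ)/def2-SVP in the gas phase wherever nothing else is named, with each barrier counted from the reactant at its lowest located minimum. The climb comes out as a 9.9 kcal/mol barrier in free energy (harmonic, 1 atm) above the reactant at its lowest located minimum at M06-2X/def2-TZVP//B3LYP-D3(BJ)/def2-SVP in the gas phase. And the end of the step? The calculation gives a -46.2 kcal/mol reaction energy in free energy (harmonic, 1 atm) between the separate, relaxed molecules of the two sides at M06-2X/def2-TZVP//B3LYP-D3(BJ)/def2-SVP in the gas phase.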